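Read as drawn, the step joins two partners: `C[C:5]#[CH:6].c1cc([S:4][OH:1])ccn1>>C[C:5](=[CH2:6])[S@:4](c1ccncc1)=[O:1]`. In the alkyne `[CH:6]#[C:5]C` a methyl group sits on C5, and C6 is the terminal carbon, bearing one hydrogen. In the sulfenic acid `[OH:1][S:4]c1ccncc1` the sulfur S4 carries a pyridyl ring and the oxygen O1, and O1 carries H1. On the right of the drawing, S4 is bonded to the pyridyl ring, to O1 and to C5, and S4-O1 has gone from a single to a double bond. C5 keeps its methyl group and is doubly bonded to C6, which now holds the former H1. Two bonds form, C6-H1 and C5-S4, and one breaks, O1-H1. The step drawn here, read from left to right, is a syn addition of a sulfenic acid to an alkyne over five centres, giving the vinyl sulfoxide. Throughout, by bond order is meant the Wiberg bond order in the IAO basis.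

The forecaster pictured S4 as the nucleophilic end of the acid and H1 as its electrophilic end. From the structures one would expect both to reach the alkyne carbons through a single cyclic arrangement, in one stage and with no intermediate. The forecaster reasoned that C5-S4 should change before C6-H1, since the heavy-atom bond was expected to lead. The forecaster judged that the transition state would be central, since the conversion of the triple bond and the cleavage of O1-H1 should both be partly advanced there. The forecaster reasoned that the pyridyl ring should lower the nucleophilicity of S4 and so raise the barrier slightly. The forecaster thought that additions of this kind should be moderately demanding.

For the path itself, energies are given in electronic energy at B3LYP-D3(BJ)/def2-SVP in the gas phase, unless something else is named, and a barrier is counted from the complex of the two partners. The atoms to follow are H1, O1, C6, C5 and S4: at 3% of the stretch of the path in which the bonds change the electronic energy at B3LYP-D3(BJ)/def2-SVP in the gas phase is 7.1 kcal/mol above the complex of the two partners, with C6-H1 at 1.82 Å (bond order 0.09), C5-S4 at 2.78 Å (0.06), O1-H1 at 0.99 Å (0.77).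

Where does the transition state lie? The transition state lies at 43% of the stretch of the path in which the bonds change. The blind forecast that the transition state would be central holds: the three forming and breaking bonds have made 42% of their change in bond order at the transition state, on average: by that measure (under 40% early, over 60% late) it is central; where it lies on the way, in per cent of the stretch, is another measure.

How high is that transition state? The climb comes out as a 21.9 kcal/mol barrier in electronic energy above the complex of the two partners at ωB97M-V/def2-TZVP//B3LYP-D3(BJ)/def2-SVP in the gas phase. Against that stands a 17.9 kcal/mol barrier in electronic energy above the complex of the two partners at B3LYP-D3(BJ)/def2-SVP in the gas phase. The blind forecast of 24.0 kcal/mol for the barrier in electronic energy above the complex of the two partners at B3LYP-D3(BJ)/def2-SVP in the gas phase came out 6.1 kcal/mol too high.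

Do the bonds change together or one after the other? Along the path O1-H1 and C6-H1 change together. The blind forecast that the path would run in one stage holds: along the path the bonds change in one stage.

What of C5-S4 against C6-H1? The forecast that C5-S4 would change before C6-H1 along the path stays open: the calculation does not settle it.

Back to C6-H1, C5-S4 and O1-H1: at 97% of the stretch of the path in which the bonds change the electronic energy at B3LYP-D3(BJ)/def2-SVP in the gas phase is 7.1 kcal/mol below the complex of the two partners, with C6-H1 at 1.10 Å (bond order 0.90), C5-S4 at 2.02 Å (0.74), O1-H1 at 2.00 Å (0.04). The point at 97% of that stretch is not the path's end: its energy stands 5.3 kcal/mol above the minimum at the product end of the path. The calculation gives a reaction energy of -12.4 kcal/mol in electronic energy between the minima at the two ends of the path at B3LYP-D3(BJ)/def2-SVP in the gas phase.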